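Let us put the step on the board and read what sits on each reacting atom: `O=[C:2]=[CH:5]Cl.c1csc([CH:9]=[O:4])c1>>O=[C:2]1[C@H:5](Cl)[C@H:9](c2cccs2)[O:4]1`. Start on the left with the ketene. C2 is the central carbon of the cumulated unit; it carries the oxygen and is doubly bonded to C5. C5 is the terminal carbon, and it bears a chlorine and one hydrogen. Now the second molecule, an aldehyde. C9 is its carbonyl carbon, doubly bonded to O4, and it bears one hydrogen and a thiophene ring, joined through the ring carbon next to sulfur. On the right, the molecule holds a four-membered ring. Walking round it we meet C2, C5, C9 and O4, and then C2 again. The chlorine stays on C5, the thiophene stays on C9, and the oxygen on C2 stays outside the ring as a carbonyl oxygen. Two stereocentres are drawn there, at C5 and C9. Two bonds form, then: C5-C9 is a new bond, and C2-O4 is a new bond. C5-C2 drops to a single bond, and C9-O4 drops to a single bond. The step drawn here, read from left to right, is a [2+2] cycloaddition of a ketene with a carbonyl compound to a beta-lactone.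

What would one expect from these drawings alone? The forecaster reasoned that C2 would be strongly electrophilic, and that the chlorine on C5 would sharpen this further. O4 should be the natural nucleophile, so C2-O4 should be the first bond to build. The forecaster pictured negative charge moving onto the ketene framework, where the chlorine and the former ketene oxygen should hold it. C9 would be left electron-poor, and the thiophene ring should delocalize that positive character. The forecaster concluded that this would lower the cost of letting C2-O4 run ahead. Only when C2-O4 was largely made should C5 swing toward C9 and close the ring. The path would therefore have two stages, the first dominated by the carbon-oxygen contact and the second by the carbon-carbon closure. The forecaster argued that charge separation would cost energy, while the chlorine and the thiophene should reduce that cost. The forecaster expected a central transition state, with C2-O4 well along and C5-C9 still long.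

Now to the calculation. The level is B3LYP-D3(BJ)/def2-SVP in the gas phase and the energies are given in electronic energy, unless something else is named; a barrier is counted from the complex of the two partners. The bond orders are of Wiberg's kind, in the IAO basis and the charges are IAO charges. We walk from the reactant end of the path, and we take our bearings on the stretch where the bonds change. Where on that stretch does the transition state lie? The transition state lies at 24% of the stretch of the path in which the bonds change. Let us stop at a point on the stretch and read the two contacts between the partners, C5-C9 and C2-O4. At 25% of the stretch of the path in which the bonds change the electronic energy at B3LYP-D3(BJ)/def2-SVP in the gas phase is 18.1 kcal/mol above the complex of the two partners, with C5-C9 at 2.57 Å (bond order 0.19), C2-O4 at 1.62 Å (0.59).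

How high is the saddle point? The calculation gives an 18.2 kcal/mol barrier in electronic energy above the complex of the two partners at B3LYP-D3(BJ)/def2-SVP in the gas phase. Beside it stands a 23.2 kcal/mol barrier in electronic energy above the complex of the two partners at ωB97M-V/def2-TZVP//B3LYP-D3(BJ)/def2-SVP in the gas phase. On the height, the blind forecast of 24.0 kcal/mol for the barrier in electronic energy above the complex of the two partners at B3LYP-D3(BJ)/def2-SVP in the gas phase was 5.8 kcal/mol too high. As for the place of the saddle point, the blind forecast that the transition state would be central does not hold: judged by how far the bond changes have come, the transition state is early.

We now move along the stretch and read the same two contacts again. At 75% of the stretch of the path in which the bonds change the electronic energy at B3LYP-D3(BJ)/def2-SVP in the gas phase is 5.1 kcal/mol above the complex of the two partners, with C5-C9 at 1.81 Å (bond order 0.79), C2-O4 at 1.40 Å (0.93). The point at 75% of that stretch is not the path's end: its energy stands 29.0 kcal/mol above the minimum at the product end of the path. For the whole step the calculation has a -23.9 kcal/mol reaction energy in electronic energy between the minima at the two ends of the path at B3LYP-D3(BJ)/def2-SVP in the gas phase.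

Do the two new bonds change together or one after the other? C2-O4 is half changed at 23% of the stretch of the path in which the bonds change, and C5-C9 is half changed at 53% of that stretch. The blind forecast that C2-O4 would change before C5-C9 along the path holds: along the path C5-C9 lags behind C2-O4. And how many stages does the path have? The forecast that the path would run in two stages does not hold: the path has a single stage.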